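Which groups sit on or next to the reacting atoms can be read off the reaction as drawn, `C/[N:7]=[C:6](c1ccoc1)/[CH:1]=[C:2](/C)[O:5][C:9](C)=O>>C[N:7](/[C:6](c1ccoc1)=[CH:1]\[C:2](C)=[O:5])[C:9](C)=O`. The step drawn here, read from left to right, is a 1,5-shift of an acyl group from oxygen to nitrogen. The reactant, `C/[N:7]=[C:6](/[CH:1]=[C:2](/C)[O:5][C:9](C)=O)c1ccoc1`, is an imine and an enol acetate in one molecule. N7 carries a methyl group and is double-bonded to C6. C6 carries a furan ring, joined through a ring carbon that is not bound to the ring oxygen, and is single-bonded to C1. C1 bears one hydrogen and is double-bonded to C2, and C2 carries a methyl group and O5. O5 bears the acetyl group, whose carbonyl carbon C9 has a methyl group and a doubly bound oxygen of its own. The atoms N7, C6, C1, C2 and O5 form the chain between the two ends of the shift, with C9 bound at the oxygen end. The product, `C[C:2](=[O:5])/[CH:1]=[C:6](/c1ccoc1)[N:7](C)[C:9](C)=O`, is a ketone and an amide in one molecule. The new bond N7-C9 forms and O5-C9 breaks: C9 passes from O5 to N7, and N7 ends up bound to three carbons, namely its methyl carbon, C6 and C9. N7-C6 drops to a single bond and C6-C1 rises to a double bond. C1-C2 drops to a single bond, and C2-O5 rises to a double bond, the carbonyl of the ketone. Every structure stays as optimised in the gas phase; a solvent model changes the energy alone; barriers are told in electronic energy, at B3LYP-D3(BJ)/def2-SVP; every barrier is taken from the reactant at its lowest located minimum. For this step the calculation gives a barrier of 7.4 kcal/mol in the gas phase and of 5.0 kcal/mol in a conductor-like polarizable continuum model of acetonitrile; the shift with the change of medium is -2.4 kcal/mol. Taking the 155 counted steps of the class together, the median shift of the barrier is -1.8 kcal/mol; eight of ten lie between -2.9 kcal/mol and -0.5 kcal/mol; this step, itself counted, lies within that span. When a further step of the class is taken up, the estimate of the barrier in the conductor-like model of acetonitrile is the value in the gas phase less 1.8 kcal/mol; the margin on that is 1.3 kcal/mol, the span's greatest distance from the median; what the margin covers is the shift's spread among the counted steps, not a model's error; with 1.3 kcal/mol of margin on 1.8 kcal/mol, eight cases of ten share the sign of the shift, while its size runs from -2.9 kcal/mol to -0.5 kcal/mol. Carried out on this step, the rule gives 7.4 kcal/mol less 1.8 kcal/mol, that is 5.6 kcal/mol; in the conductor-like model of acetonitrile the calculation finds 5.0 kcal/mol, a distance of 0.6 kcal/mol, inside the margin; had nothing been taken off, 2.4 kcal/mol would lie between the two.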